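Notes to self on this step, `O=[C:2]=[CH:4][OH:3].N[C:8]#[N:6]>>N/[C:8](=[N:6]/[H])[C:2](=O)[CH:4]=[O:3]`. Start with what the drawings show. In `O=[C:2]=[CH:4][OH:3]`, C2 is the central carbon of a cumulated unit: it carries a double bond to an unlabelled oxygen and a double bond to C4. C4 bears a hydrogen and the hydroxyl oxygen O3, and O3 holds H3. In `N[C:8]#[N:6]`, C8 is the cyano carbon, triply bonded to N6 and carrying an amino group.

Going to `N/[C:8](=[N:6]/[H])[C:2](=O)[CH:4]=[O:3]`, three bonds change as drawn. C8-C2 forms. N6-H3 forms. O3-H3 breaks. Alongside, C4-C2 drops to a single bond, C4-O3 rises to a double bond, and C8-N6, drawn triple in the reactant, is drawn double in the product. The product has an aldehyde end at C4, a ketone at C2 and an amidine-type carbon at C8. At the saddle point the reacting atoms form a ring of six atoms: H3, O3, C4, C2, C8, N6.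

The stationary points were optimised at B3LYP-D3(BJ)/def2-SVP in the gas phase; every other level is a single point on those geometries. How high is the barrier at the geometry's own level? What do the other two levels give on the same structures, and how far does each number move?

Convention for everything below: energies are given in electronic energy at B3LYP-D3(BJ)/def2-SVP in the gas phase, unless something else is named, and a barrier is counted from the separated molecules.

Barriers, going functional by functional. The calculation gives a barrier of 9.0 kcal/mol in electronic energy above the separated molecules at B3LYP/def2-SVP//B3LYP-D3(BJ)/def2-SVP in the gas phase. Next it gives a barrier of 4.4 kcal/mol in electronic energy above the separated molecules at B3LYP-D3(BJ)/def2-SVP in the gas phase. Then it yields a barrier of 15.8 kcal/mol in electronic energy above the separated molecules at ωB97M-V/def2-TZVP//B3LYP-D3(BJ)/def2-SVP in the gas phase.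

Now the shifts, same order. According to the calculation, at B3LYP-D3(BJ)/def2-SVP, in electronic energy, the D3(BJ) dispersion term lowers the barrier, counted from the separated molecules, by 4.6 kcal/mol. Also according to the calculation, going from B3LYP-D3(BJ)/def2-SVP to ωB97M-V/def2-TZVP//B3LYP-D3(BJ)/def2-SVP, in electronic energy in the gas phase, raises the barrier, counted from the separated molecules, by 11.4 kcal/mol.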